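The reaction `COC(=O)[C@]1(SC)C[C@@H:5]2[CH:2]=[N:3][C@@:8]1(C)[N:1]=[N:6]2>>COC(=O)[C@]1(SC)C[CH:5]=[CH:2][N:3]=[C:8]1C.[N:6]#[N:1]` has a methyl group on C8 and one hydrogen on C5, the two bridgehead carbons of the reactant. The step drawn here, read from left to right, is a retro-Diels-Alder loss of dinitrogen from the bicyclic adduct of an azine and an alkene.

What stands next to these bridgeheads? Beside C8 lies a ring carbon that carries the methyl ester group and a methylthio group, and a methylene group joins that carbon to C5. C8 is also bonded to N3 and N1, and C5 to C2 and N6. C2 bears one hydrogen, and N3 bears none.

How are the bridgeheads linked? Three bridges of two atoms each run between them: the saturated carbon pair just named, the C2-N3 double bond and the N1-N6 double bond. Any two of the bridges make up a six-membered ring.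

Which bonds change? Two bonds break, C8-N1 and N6-C5, and these detach the whole nitrogen bridge from the ring system. N1 and N6 depart as dinitrogen, whose N1-N6 link is a triple bond.

What is new in the ring product? One six-membered ring remains, with one nitrogen in it. C5-C2 rises to a double bond, with one hydrogen on each of the two carbons. C8-N3 rises to a double bond, and C2-N3 drops to a single bond.

Counted from the reactant at its lowest located minimum: electronic energies, gas phase, geometries from B3LYP-D3(BJ)/def2-SVP throughout. This step's barrier is 8.1 kcal/mol at M06-2X/def2-TZVP and 9.7 kcal/mol at ωB97M-V/def2-TZVP: it moves by +1.6 kcal/mol. That move has a median of +1.3 kcal/mol in its class (376 steps computed alike) and runs from +1.2 kcal/mol to +1.5 kcal/mol in eight of ten: this step lies over the upper end of that span. For a next step computed alike expect the barrier at ωB97M-V/def2-TZVP within 0.2 kcal/mol of its barrier at M06-2X/def2-TZVP plus the class's median: eight of ten or more of the counted steps lay inside. This step's own barriers, 8.1 kcal/mol at M06-2X/def2-TZVP and 9.7 kcal/mol at ωB97M-V/def2-TZVP, differ by 1.6 kcal/mol; adding the median gives 9.4 kcal/mol and leaves 0.3 kcal/mol: outside the allowance. The 376 steps counted include this step.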